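`COC(=O)[C@]1(NC(C)=O)C[C@H:8]2[C:9](=O)[O:3][C@@H:5]1[CH:1]=[CH:2]2`

What has to be made and broken at C8-C9 and C5-O3 in `COC(=O)[C@]1(NC(C)=O)C[C@H:8]2[C:9](=O)[O:3][C@@H:5]1[CH:1]=[CH:2]2>>O=[C:9]=[O:3].COC(=O)[C@]1(NC(C)=O)C[CH:8]=[CH:2][CH:1]=[CH:5]1`?

As drawn, from left to right, this step is a retro-Diels-Alder loss of carbon dioxide from the bicyclic adduct of a 2-pyrone and an alkene.

C8-C9 breaks and C5-O3 breaks. These are the two bonds that tie C9 and O3 to the carbon framework: C9 is the carbonyl carbon of the lactone, and O3 is its ring oxygen.

What is the molecule on the left? It is a bridged bicyclic lactone, with two bridgehead carbons joined by three bridges of two atoms each. C5 and C8 are those bridgeheads. One bridge is the lactone unit C9 and O3, and another is the alkene carbons C1 and C2.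

What stands on the right? There are two molecules. One is carbon dioxide, `O=[C:9]=[O:3]`, in which O3-C9 rises to a double bond. The other is `COC(=O)[C@@]1(NC(C)=O)C=CC=CC1`, a ring of six carbons with two double bonds.

Where do those two double bonds lie? C8-C2 rises to a double bond, and C1-C5 rises to a double bond. Between them, C2-C1 drops to a single bond. No pair of atoms on the right is bonded that was unbonded on the left.

What sits at the reacting atoms? C5 and C8 are stereocentres of the lactone, each bearing one hydrogen, and in the diene both are doubly bonded ring carbons. The methyl ester and the acetamido group share one ring carbon, a direct neighbour of C5. A methylene is the matching neighbour of C8.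

Throughout this class one molecule becomes two; both reaction energies are differences between the separate, relaxed molecules of the two sides, product side less reactant side; the geometries, the harmonic frequencies and the energies all come from one level, B3LYP-D3(BJ)/def2-SVP in the gas phase; free energies are for ideal gases at 298.15 K, each species at 1 atm.

A correction of -15.2 kcal/mol leads from this step's reaction energy of -3.1 kcal/mol in electronic energy to -18.3 kcal/mol in free energy.

One molecule ends as two, so vibration has turned into free motion: the entropy term alone comes to -12.9 kcal/mol; the remaining -2.3 kcal/mol of the correction comes from zero-point energy and thermal enthalpy.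

Class aside, over 8,144 computed steps in which one molecule becomes two, none larger than 24 non-hydrogen atoms, the corrections have their median at -15.1 kcal/mol; -17.1 kcal/mol to -13.3 kcal/mol holds four in five; without a class to go by, the estimate is the electronic reaction energy less 15.1 kcal/mol, give or take 2.0 kcal/mol. That margin comes from the steps counted, most of which lose a small molecule, and does not hold for every class: many steps that split a molecule take off about 18 kcal/mol.

The 384 steps counted for this class have their median correction at -15.2 kcal/mol, and four in five of the corrections lie between -15.6 kcal/mol and -14.8 kcal/mol; this step's own correction lies inside that range.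

For a further step of the class: take 15.2 kcal/mol off its electronic reaction energy to obtain the one in free energy; margin 0.4 kcal/mol, that range's farthest reach from its median; such a margin covers the correction alone and says nothing of how accurate either reaction energy is.

For this step the count of molecules alone leads to -18.2 kcal/mol, the calculation to -18.3 kcal/mol: a gap of 0.1 kcal/mol, inside the count's margin of 2.0 kcal/mol.

With the class's median, -3.1 kcal/mol less 15.2 kcal/mol, the estimate for this step, -18.3 kcal/mol, meets the computed value to the tenth; of the two the class's rule lands nearer.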